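Student: How high is the barrier when these two molecules close a ring, and what does the transition state look like?

Tutor: Let us begin with what a forecaster could see before any number existed, and what it could see nothing of. It had the drawn structures, the list of bonds that change, and the question. It had no energy, no length and no bond order. To fix the names, partner A is `[CH:7]#[N+:8][NH-:6]`, which bears N6, C7 and N8, and partner B is `C[C:5](C)=[CH:1]C#N`, which bears C1 and C5. The whole step is `[CH:7]#[N+:8][NH-:6].C[C:5](C)=[CH:1]C#N>>C[C:5]1(C)[NH:6][N:8]=[CH:7][C@H:1]1C#N`. Read off the drawing: C7-C1 forms and N6-C5 forms, so the three atoms of the one molecule and the two alkene carbons of the other end up in a five-membered ring. C1 carries the cyano group. C5 carries two methyl groups and has four non-hydrogen neighbours in the product `CC1(C)NN=C[C@H]1C#N`.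

From this the forecaster reasoned about the two ends separately. It thought that the carbon end of the three-atom unit was the more nucleophilic and more reactive terminus, so that its bond to the alkene should be the more advanced at the saddle point. The forecaster argued that the nitrogen end was the less reactive one. It also reasoned that the two methyl groups on C5 would push the incoming nitrogen away, so that the nitrogen-carbon contact should still be the longer of the two. On the barrier, the forecaster judged that the three-atom unit was reactive and that the cyano group should help. It expected the two methyl groups to add to the cost, and it thought that the pairing of the ends as drawn would cost something as well. The forecaster assumed a strongly exothermic reaction with forming bonds that would still be long, so the saddle point should come early on the path.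

Now to the optimised structure, starting with geometry. At the saddle point the reacting atoms form a ring of five atoms. On the carbon side the calculation finds a C7-C1 distance of 2.35 Å at the transition state, against a C7-C1 distance of 1.52 Å at the product end of the path. Here the blind forecast of 2.20 Å for C7-C1 at the transition state was 0.15 Å too short, which counts as a hit. On the nitrogen side the same structure has an N6-C5 distance of 2.28 Å, and the finished bond shows an N6-C5 distance of 1.49 Å at the product end of the path. For this contact, the blind forecast of 2.55 Å for N6-C5 at the transition state was 0.27 Å too long. The guess that the nitrogen-carbon contact would be the longer of the two does not hold.

The next question is how far the bonding itself has come. A word on terms: by bond order is meant the Wiberg bond order in the IAO basis, by charge the IAO charge, at B3LYP-D3(BJ)/def2-SVP. Counted that way, C7-C1 stands at 25% of its change in bond order at the transition state, and N6-C5 stands at 28% of its change in bond order. At the transition state, N6-C5 and C7-C1 are about equally far along. Within the alkene one finds C1-C5 with a bond order of 1.51 at the transition state. On average the two forming bonds stand at 26% of their change in bond order. As to where the saddle point lies on the path, the blind forecast that the transition state would be early holds: the saddle point is early.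

Only now do we need energies, and they need a convention: energies are given in electronic energy at ωB97M-V/def2-TZVP//B3LYP-D3(BJ)/def2-SVP in the gas phase, unless something else is named, and a barrier is counted from the separated molecules. It helps to split the climb into what each molecule pays to change shape and what the two get back from each other. The computed cost is 12.7 kcal/mol of electronic energy to distort partner A into its transition-state shape at B3LYP-D3(BJ)/def2-SVP in the gas phase. The other molecule needs 6.9 kcal/mol of electronic energy to distort partner B into its transition-state shape at B3LYP-D3(BJ)/def2-SVP in the gas phase. Against these stands an electronic interaction energy of -14.3 kcal/mol between the two distorted partners at the transition state at B3LYP-D3(BJ)/def2-SVP in the gas phase. The ring closure as a whole comes with a reaction energy of -63.3 kcal/mol in electronic energy between the separate, relaxed molecules of the two sides at ωB97M-V/def2-TZVP//B3LYP-D3(BJ)/def2-SVP in the gas phase. The height of the barrier depends on the functional and basis set: keeping the structures of the saddle point and of the minima on both sides as B3LYP-D3(BJ)/def2-SVP gave them, the barrier in electronic energy above the separated molecules in the gas phase is 5.4 kcal/mol at B3LYP-D3(BJ)/def2-SVP, 4.7 kcal/mol at PBE0-D3(BJ)/def2-SVP, 7.0 kcal/mol at PBE0-D3(BJ)/def2-TZVP, 10.8 kcal/mol at ωB97X-D/def2-TZVP and 8.3 kcal/mol at ωB97M-V/def2-TZVP. The climb that counts for this text is an 8.3 kcal/mol barrier in electronic energy above the separated molecules at ωB97M-V/def2-TZVP//B3LYP-D3(BJ)/def2-SVP in the gas phase. Set beside it, the blind forecast of 15.5 kcal/mol for the barrier in electronic energy above the separated molecules at ωB97M-V/def2-TZVP//B3LYP-D3(BJ)/def2-SVP in the gas phase was 7.2 kcal/mol too high.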